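The two reactions share one three-nitrogen dipole, `C/[N:8]=[N+:3](\C)[N-:6]C(=O)OC`. N6 carries the formal negative charge and a methoxycarbonyl group, N3 carries the formal positive charge and a methyl group, and N8 carries a methyl group. The alkene partner is `[CH2:1]=[CH:4][Se]C` in the methylseleno member and `[CH2:1]=[CH:4]C(=O)OC` in the methoxycarbonyl member. In each reaction N8-C4 forms and N6-C1 forms. As drawn, N8-N3 and C4-C1 each drop to a single bond. C4 is the alkene carbon that bears the varied group. The change sits directly on an atom that gains a bond, and C1 is the methylene end beside it.

The forecaster reasoned that this nitrogen system would react mainly through its highest occupied orbital. It reasoned that an alkene with a low empty orbital polarized toward C1 would be the partner that mattered most. It expected the methoxycarbonyl group to lower that empty orbital and to concentrate it on C1. It expected selenium to raise that orbital and to weaken the overlap with the dipole. It concluded that the methoxycarbonyl member would have the lower barrier and that a gap of definite size would separate the two.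

What follows is electronic energy at ωB97M-V/def2-TZVP on geometries from B3LYP-D3(BJ)/def2-SVP in the gas phase wherever nothing else is named, with each barrier counted from the separated molecules. Each member's transition state is the endo one; the exo paths are not compared here. The blind forecast that the methoxycarbonyl member would have the lower barrier holds: the barrier in electronic energy above the separated molecules at ωB97M-V/def2-TZVP//B3LYP-D3(BJ)/def2-SVP in the gas phase for the methylseleno member, 12.9 kcal/mol, is higher than that for the methoxycarbonyl member, 2.6 kcal/mol. On the size of the separation, the blind forecast of 4.0 kcal/mol for the gap by which the methoxycarbonyl member would lie below the other, both barriers taken in electronic energy above the separated molecules at ωB97M-V/def2-TZVP//B3LYP-D3(BJ)/def2-SVP in the gas phase, came out 6.3 kcal/mol too small. From one member to the other, the barrier in electronic energy above the separated molecules at ωB97M-V/def2-TZVP//B3LYP-D3(BJ)/def2-SVP in the gas phase of the methylseleno member lies 10.3 kcal/mol above that of the methoxycarbonyl member. For the optimised structures' own energies, the barrier in electronic energy above the separated molecules at B3LYP-D3(BJ)/def2-SVP in the gas phase for the methoxycarbonyl member, -5.0 kcal/mol, is lower than that for the methylseleno member, 5.3 kcal/mol. Each reaction ends in a saturated ring. Between the two sides of the step, the reaction energy in electronic energy between the separate, relaxed molecules of the two sides at ωB97M-V/def2-TZVP//B3LYP-D3(BJ)/def2-SVP in the gas phase for the methoxycarbonyl member, -43.7 kcal/mol, is higher than that for the methylseleno member, -48.2 kcal/mol.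

What remains is the transition state of each member, taken bond by bond. The charges are IAO charges and the bond orders are of Wiberg's kind, in the IAO basis, at B3LYP-D3(BJ)/def2-SVP. The transition state is early in both members, and the two members are about the same in the mean share of their change in bond order that the two forming bonds have made and the charge on N6, all at the transition state. The two forming bonds can then be set against each other. At the transition state of the methoxycarbonyl member, N6-C1 is further along than N8-C4. How evenly the bonds change is a matter of synchronicity, and across the pair the synchronicity at the transition state of the methylseleno member, 0.85, is larger than that at the transition state of the methoxycarbonyl member, 0.67.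

The remaining question is the charge on N8 and on the two alkene carbons. At the carbon bearing the varied group, the charge on C4 at the transition state of the methylseleno member, -0.30 e, is more negative than that at the transition state of the methoxycarbonyl member, -0.24 e. Across the forming bond from it, the charge on N8 at the transition state of the methylseleno member, -0.19 e, is more negative than that at the transition state of the methoxycarbonyl member, -0.16 e. At the methylene end, the charge on C1 at the transition state of the methylseleno member, -0.22 e, is more negative than that at the transition state of the methoxycarbonyl member, -0.17 e. How does the charge on C1 go with the barrier in this pair?

In this pair the lower barrier in electronic energy above the separated molecules at ωB97M-V/def2-TZVP//B3LYP-D3(BJ)/def2-SVP in the gas phase goes with the less negative charge on C1 at the transition state.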